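Which bonds have to be made and broken in `N#C[C:7]([CH:2]=[CH2:6])=[CH2:1].C1CC1[CH:4]=[S:8]>>N#C[C:7]1=[CH:2][CH2:6][S:8][C@H:4](C2CC2)[CH2:1]1`, and what barrier do I put on this step?

As drawn, from left to right, this step is a hetero-Diels-Alder reaction of a diene with a thiocarbonyl compound.

Let us take the bonds one at a time. C1-C4 and C6-S8 are the two bonds that have to be made, and no pair of bonded atoms parts completely. C1-C7 drops to a single bond, C2-C6 drops to a single bond, C4-S8 drops to a single bond, and C7-C2 rises to a double bond.

Now look at who carries what. The diene `[CH2:6]=[CH:2][C:7](=[CH2:1])C#N` is a chain of four carbons, C1, C7, C2 and C6. C1 and C6 are its two methylene ends, C2 bears one hydrogen, and C7 bears the cyano group. The thiocarbonyl compound `[S:8]=[CH:4]C1CC1` has C4 doubly bonded to S8, and C4 bears one hydrogen and the cyclopropyl group. C1-C4 ties a methylene end to that carbon, and C6-S8 ties the other methylene end to the sulfur.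

New in the product is a six-membered ring with one sulfur atom, and C4 is now a stereocentre. At the saddle point the reacting atoms form a ring of six atoms, in the endo arrangement, with cyclopropyl as the reference group.

B3LYP-D3(BJ)/def2-SVP for energies, geometries and harmonic frequencies alike, ideal gases at 298.15 K and 1 atm each; in this class two molecules meet at the saddle point, and barriers count from the separated molecules. To reach a free energy of activation the electronic barrier is corrected for zero-point energy, for thermal enthalpy and, through minus the temperature times its change, for entropy. In electronic energy the barrier is 4.9 kcal/mol, in free energy 19.2 kcal/mol: this step's correction comes to +14.3 kcal/mol. Two molecules become one unit at the saddle point, so free motion turns into vibration: the entropy term alone comes to +13.6 kcal/mol. Four in five of 148 counted steps of the class show a correction from +13.8 kcal/mol to +15.8 kcal/mol, median +14.7 kcal/mol; this step's correction lies inside that range. With 14.7 kcal/mol added, the electronic barrier met the barrier in free energy within 1.1 kcal/mol in at least four of five counted steps; the same serves for a further step of the class. Checked on this step itself: 19.6 kcal/mol from the rule, 19.2 kcal/mol from the calculation, a distance of 0.4 kcal/mol, inside the margin.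

How often such an estimate holds was counted on some computed cases of the class; for further cases it may hold less often.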